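Problem. For the rearrangement `[H]/N=[C:4]1\[NH:7][C@@:2]1(C)[CH2:3]C>>[H]/N=[C:4](\[C:2](C)=[N:7]/[H])[CH2:3]C`, how high is the barrier, and which of the two breaking bonds, C4-N7 or C3-C2, is further along at the transition state? For the convention of the answer, the level is B3LYP-D3/TZVP in the gas phase and the energies are given in electronic energy, unless something else is named; a barrier is counted from the reactant as the data set optimised it on its own. The energies are the RGD1 data set's own, at B3LYP-D3/TZVP; the set assigned the saddle point to this reaction with a trained classifier and reports no path followed from it at a DFT level; bond orders and charges are ours, at B3LYP-D3(BJ)/def2-SVP on the data set's geometries. The data set lists this step in the opposite direction: the side told here as the reactant is the one that it lists as the product, and the barrier told here is counted from the data set's own energies of the saddle point and of that side.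

Solution. Read the reactant. It holds a ring of three atoms, made of C2, C4 and N7. C4 carries an imine nitrogen outside the ring. C2 carries a methyl group and an ethyl group, and C3 is the methylene carbon of that ethyl group. N7 bears one hydrogen.

Now read the product. The ring is gone, and the molecule is an open chain with two imine groups on neighbouring carbons. C2 and C4 are bonded to each other on both sides. The ethyl group now stands on C4, while the methyl group remains on C2.

Setting the two pictures side by side gives the list of changes. C4-N7 breaks, which opens the ring. C3-C2 breaks and C3-C4 forms, so the ethyl group is bonded to the neighbouring carbon in the product. C2-N7 rises to a double bond. The four reacting atoms C2, C3, C4 and N7 form a ring of four atoms at the transition state.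

Three questions are open. How far has each bond changed at the saddle point? Where does the saddle point stand between the two sides? How high is it?

For the bonds, the bond orders are of Wiberg's kind, in the IAO basis and the charges are IAO charges, at B3LYP-D3(BJ)/def2-SVP on the data set's geometries. The geometry of the saddle point shows 1.88 Å for C3-C2 and 2.41 Å for C4-N7 and 2.21 Å for C3-C4 at the transition state. For the two breaking bonds, the bond order of C3-C2 at the transition state, 0.49, is larger than that of C4-N7, 0.26. The new bond of the ethyl carbon has a bond order of 0.30 for C3-C4 at the transition state, and the bond that becomes the second imine has a bond order of 1.41 for C2-N7.

How do these values translate into shares of each bond's change? For the ring bond, C4-N7 has made 79% of its change in bond order. For the two bonds of the shifting carbon, C3-C2 has made 51% of its change in bond order, and C3-C4 has made 30% of its change in bond order. This answers the question on the two breaking bonds: at the transition state, C3-C2 is less advanced than C4-N7. Between the two bonds of C3, C3-C2 is further along than C3-C4 at the transition state.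

Where is the saddle point overall? On the average, the three forming and breaking bonds have made 53% of their change in bond order on average at the transition state, and the transition state is central.

How is the charge spread over the four reacting atoms? The calculation gives a charge of -0.64 e on N7 at the transition state and a charge of 0.22 e on C4. On the other two it gives a charge of -0.23 e on C3 and a charge of 0.16 e on C2.

Now the energies. For the height, the calculation gives a barrier of 60.0 kcal/mol in electronic energy at B3LYP-D3/TZVP in the gas phase (above the reactant as the data set optimised it on its own). Between the two sides it gives a -22.7 kcal/mol reaction energy in electronic energy at B3LYP-D3/TZVP in the gas phase (between the molecules of the two sides, each as the data set optimised it on its own). For the back reaction it gives a reverse barrier of 82.7 kcal/mol in electronic energy at B3LYP-D3/TZVP in the gas phase (above the product as the data set optimised it on its own).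

In short: a barrier of 60.0 kcal/mol in electronic energy at B3LYP-D3/TZVP in the gas phase (above the reactant as the data set optimised it on its own); C4-N7 further along than C3-C2 at the transition state.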